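The bonds to be made and broken stand in the labels of `Cl[CH2:8][C:3]([CH:5]=[N+:7]=[N-:2])=[O:9]>>[N:2]#[N:7].Cl[CH2:8][CH:5]=[C:3]=[O:9]`: C8-C5, C8-C3 and C5-N7. As drawn, from left to right, this step is a Wolff rearrangement. The left side is one molecule, the diazo ketone `[N-:2]=[N+:7]=[CH:5][C:3](=[O:9])[CH2:8]Cl`. Its carbonyl carbon C3 is bonded to the chloromethyl carbon C8. C5, the diazo carbon, bears one hydrogen and is bonded to N7. Formal charges sit on the diazo unit, positive on N7 and negative on N2. The right side is two molecules, dinitrogen `[N:2]#[N:7]` and the ketene `[O:9]=[C:3]=[CH:5][CH2:8]Cl`. C8-C3 breaks, and C8-C5 is the new bond, which places the chloromethyl carbon on the former diazo carbon. C5-N7 breaks as well, and the two nitrogens N7 and N2 stand apart as dinitrogen, where N7-N2 rises to a triple bond and neither atom carries a formal charge. C3-C5 rises to a double bond. The class is one in which one molecule becomes two; both reaction energies are taken between the separate, relaxed molecules of the two sides, the reactant side's energy being taken off the product side's; the geometries, the harmonic frequencies and the energies all come from one level, B3LYP-D3(BJ)/def2-SVP in the gas phase. In electronic energy the reaction energy is -22.8 kcal/mol, with zero-point energy -25.5 kcal/mol: this step's correction comes to -2.7 kcal/mol. Every vibration keeps some energy even at absolute zero, its zero-point energy; where one molecule splits, some of its vibrations turn into translation and rotation of the two parts, which takes from the product side's zero-point energy. Taking every class together, over 8,144 computed steps in which one molecule becomes two, none larger than 24 non-hydrogen atoms, the corrections have their median at -3.8 kcal/mol; -5.0 kcal/mol to -2.4 kcal/mol holds four in five; where no class is known, take 3.8 kcal/mol off the electronic reaction energy and keep a margin of 1.4 kcal/mol. Counting this class alone, 110 steps give a median correction of -2.9 kcal/mol, four in five between -3.0 kcal/mol and -2.7 kcal/mol; this step's own correction lies at the upper end of that range. For a further step of the class: take 2.9 kcal/mol off its electronic reaction energy to obtain the one with zero-point energy; margin 0.2 kcal/mol, as far as that range reaches from the median; what the margin covers is the correction's spread, not the error of a reaction energy. This step by the coarser rule: -26.6 kcal/mol, against -25.5 kcal/mol from the calculation, a gap of 1.1 kcal/mol, inside that rule's margin of 1.4 kcal/mol. With the class's median instead, -22.8 kcal/mol less 2.9 kcal/mol makes -25.7 kcal/mol, 0.2 kcal/mol away from the computed -25.5 kcal/mol, inside the class's margin of 0.2 kcal/mol; on this step the class's rule is the closer of the two. With the geometries unchanged, a better level, ωB97M-V/def2-TZVP, gives this step an electronic reaction energy of -34.3 kcal/mol.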